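`C[c:6]1[nH][cH:8][c:4](N)[cH:3]1`

The labels C6, C8, C4 and C3 mark the atoms whose bonds have to be made and changed in `C[c:6]1[nH][cH:8][c:4](N)[cH:3]1>>C[C:6]12N[CH:8]1[C:4](N)=[CH:3]2`. The class of this step gathers steps that start from one molecule, drawn from two public data sets and recomputed at one level, in each of which, as here, a carbon-carbon bond forms, an aromatic carbon-carbon bond becomes a double bond, two aromatic carbon-carbon bonds become single bonds and two aromatic carbon-nitrogen bonds become single bonds. Membership goes by the changing bonds and by which of them share an atom, not by what else the molecule bears; the largest member has 9 non-hydrogen atoms. The reactant, `C[c:6]1[cH:3][c:4](N)[cH:8][nH]1`, is a pyrrole, a five-membered aromatic ring of four carbons and one nitrogen, and that nitrogen carries a hydrogen. Counted round from the nitrogen, C6 carries a methyl group, C3 a hydrogen, C4 an amino group and C8 a hydrogen, and C8 is bonded to the nitrogen again. C6 and C8 are the two carbons flanking the nitrogen, and in the reactant they have no bond between them. The new bond C6-C8 forms between them, straight across the ring. C4-C8 drops to a single bond, C6-C3 drops to a single bond, and C4-C3 rises to a double bond. The product, `C[C:6]12[CH:3]=[C:4](N)[CH:8]1N2`, has two new rings joined along C6-C8: a three-membered ring of C6, C8 and the nitrogen, and a four-membered ring of C6, C3, C4 and C8. C6 now bears its methyl group and C8 its hydrogen at the ring fusion, and the amino group stands on C4, at one end of the double bond. Measured from the minimum at the reactant end of the path, the two barriers share one level, B3LYP-D3(BJ)/def2-SVP in the gas phase, which also gave geometries and harmonic frequencies; in this class one molecule passes through the saddle point. No vibration is ever at rest; what all of them keep at absolute zero is the zero-point energy, and its change enters the barrier. This step's barrier goes from 96.6 kcal/mol in electronic energy to 94.0 kcal/mol with zero-point energy: by -2.6 kcal/mol. Among 58 steps of this class the correction runs from -2.9 kcal/mol to -1.6 kcal/mol in four cases of five, with -2.4 kcal/mol as its median; the step told here lies inside that range. With 2.4 kcal/mol taken off, the electronic barrier met the barrier with zero-point energy within 0.8 kcal/mol in at least four of five counted steps; the same serves for a further step of the class. Tried on this step: 96.6 kcal/mol with 2.4 kcal/mol taken off comes to 94.2 kcal/mol; the calculation gives 94.0 kcal/mol: 0.2 kcal/mol off, inside the margin.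

How often such an estimate holds was counted on some computed cases of the class; for further cases it may hold less often.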